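Here is the molecule on our board: `c1(C)[c:9]([c:7]([n:4]o1)-[c:1]1[c:2](ccc[c:3]1[Cl:5])[Cl:6])[C:8](Nc1cc(C)c(cc1)Br)=O`. We start at the bromine on the first benzene ring, with a methyl group on the ring carbon beside it. Further round that ring, an amide nitrogen leads us to the carbonyl carbon C8, and C8 is bonded to C9 of an isoxazole. Behind both energies and geometries stands a neural network potential named OrbMol v2. Inside the isoxazole, the ring oxygen lies between N4 and a carbon carrying a second methyl group, while C7 sits between N4 and C9. From C7 we step along C7-C1 onto the second benzene ring, and here we stop, at the moving part. What happens here is the passage of two joined aromatic rings through one plane. Next to the axis, C9 bears an acyl carbon, N4 is bare, C3 bears a chlorine and C2 bears a chlorine.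

Now we write our questions on the board. Which atoms meet as the two rings enter one plane? How far does each ring turn, and how near do the neighbouring groups come to each other at the top? Does the amide arm on C9 hold still? How tall is the climb, and do the two minima lie level? What of the opposite sense of turning?

In the flat form C9 lines up with C2, and N4 with C3. The twist of one ring against the other goes from about 90° in the starting form to 1° at the top of the barrier and to about 75° in the final form. The torsion angle C9-C7-C1-C3 is -179° at the top of the barrier. Where C9 passes C2, C8···Cl6 closes to 2.78 Å at the top of the barrier, and where N4 passes C3, N4···Cl5 closes to 2.74 Å at the top of the barrier. C7-C1 comes to 1.50 Å at the top of the barrier, against 1.48 Å in the starting form and 1.48 Å in the final form. The angle C7-C1-C3 runs from 121° in the starting form to 123° at the top of the barrier and to 122° in the final form. C8-C9 turns as well on the way. The potential approximates ωB97M-V/def2-TZVPD. With the shapes written down, we move to the energy column. Gas-phase electronic energy is meant, counted from the starting minimum. Starting from that zero, the molecule makes a climb of 21.1 kcal/mol to the saddle point. The barrier rests on a single initial conformer. The second minimum sits 3.7 kcal/mol above the first. From there we write 17.4 kcal/mol for the reverse step beside the arrow pointing back. A turn in the opposite sense is equivalent in the drawing, as one ring is symmetric about the axis, and was not computed.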